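The bonds to be made and broken can be read from `C[CH:7]=[N+:8]=[N-:3].C[C:2](C)=[CH:9]C1CCC1>>C[C@@H:7]1[N:8]=[N:3][C@H:9](C2CCC2)[C:2]1(C)C`. C7-C2 forms and N3-C9 forms. C7-N8 drops to a single bond. C2-C9 drops to a single bond too. Nothing in the drawing comes apart entirely. C7 carries one methyl group, C2 carries two, and C9 carries the cyclobutyl ring. The new ring holds five atoms: C7, N8, N3, C9 and C2.

The step drawn here, read from left to right, is a 1,3-dipolar cycloaddition of a diazo compound to an alkene.

How high is the climb from the two separated molecules to the saddle point? And is that height one number, or several, depending on what is counted and how it is computed? A convention has to come before any value. The level is ωB97M-V/def2-TZVP//B3LYP-D3(BJ)/def2-SVP in the gas phase, the energies are given in electronic energy and a barrier is counted from the separated molecules, unless something else is named. Here the calculation arrives at a 17.8 kcal/mol barrier above the separated molecules, in electronic energy at ωB97M-V/def2-TZVP//B3LYP-D3(BJ)/def2-SVP in the gas phase.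

What becomes of that value once the vibrations of the molecules enter? With zero-point energy included, the saddle point carries a 19.3 kcal/mol barrier above the separated molecules, in electronic energy with zero-point energy at ωB97M-V/def2-TZVP//B3LYP-D3(BJ)/def2-SVP in the gas phase. The next kind of energy is enthalpy, and there the step has an 18.4 kcal/mol barrier above the separated molecules, in enthalpy at ωB97M-V/def2-TZVP//B3LYP-D3(BJ)/def2-SVP in the gas phase.

What does the free energy make of the same saddle point? The free energy of activation is the difference in Gibbs free energy between the saddle point and the separated molecules, at a stated temperature and standard state. The harmonic treatment gives a 32.9 kcal/mol barrier above the separated molecules, in free energy (harmonic, 1 atm) at ωB97M-V/def2-TZVP//B3LYP-D3(BJ)/def2-SVP in the gas phase. The low modes after Grimme, in the same standard state, give a 33.1 kcal/mol barrier above the separated molecules, in free energy (low modes after Grimme, 1 atm) at ωB97M-V/def2-TZVP//B3LYP-D3(BJ)/def2-SVP in the gas phase. A new standard state, with the harmonic treatment, brings a 31.0 kcal/mol barrier above the separated molecules, in free energy (harmonic, 1 M) at ωB97M-V/def2-TZVP//B3LYP-D3(BJ)/def2-SVP in the gas phase. That standard state, with the low modes after Grimme, brings a 31.3 kcal/mol barrier above the separated molecules, in free energy (low modes after Grimme, 1 M) at ωB97M-V/def2-TZVP//B3LYP-D3(BJ)/def2-SVP in the gas phase.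

What does the method do, once the structures stay as they are? With the saddle point and the minima on both sides kept as optimised at B3LYP-D3(BJ)/def2-SVP, the barrier in electronic energy above the separated molecules in the gas phase comes to 14.0 kcal/mol at B3LYP-D3(BJ)/def2-SVP, 17.0 kcal/mol at B3LYP-D3(BJ)/def2-TZVP, 16.5 kcal/mol at M06-2X/6-311+G(d,p), 17.0 kcal/mol at ωB97X-D/def2-SVP and 17.8 kcal/mol at ωB97M-V/def2-TZVP.

The same comparison can be put as shifts. With B3LYP-D3(BJ)/def2-SVP as the reference, B3LYP-D3(BJ)/def2-TZVP//B3LYP-D3(BJ)/def2-SVP gives a barrier, counted from the separated molecules, that is 3.0 kcal/mol higher, in electronic energy in the gas phase. In the same way, with B3LYP-D3(BJ)/def2-SVP as the reference, M06-2X/6-311+G(d,p)//B3LYP-D3(BJ)/def2-SVP gives a barrier, counted from the separated molecules, that is 2.5 kcal/mol higher, in electronic energy in the gas phase. Then, with B3LYP-D3(BJ)/def2-SVP as the reference, ωB97X-D/def2-SVP//B3LYP-D3(BJ)/def2-SVP gives a barrier, counted from the separated molecules, that is 3.0 kcal/mol higher, in electronic energy in the gas phase.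

Where does the step lead? It leads to the ring `C[C@@H]1N=N[C@H](C2CCC2)C1(C)C`. This step shows a -26.6 kcal/mol reaction energy between the minima at the two ends of the path, in electronic energy at B3LYP-D3(BJ)/def2-SVP in the gas phase. It also shows a -35.3 kcal/mol reaction energy between the minima at the two ends of the path, in electronic energy at ωB97M-V/def2-TZVP//B3LYP-D3(BJ)/def2-SVP in the gas phase.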